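The reactant, `CO[C:2]1=[N:4][C@H:6](OC(C)=O)[CH2:5]1`, carries a methoxy group on C2 and an acetoxy group on C6, which also holds one hydrogen. C2 and C6 are linked through N4 on one side and through the methylene carbon C5 on the other, and C2 is doubly bonded to N4. Each of the two substituted carbons stands next to C5. The product as drawn is `CO[C:2](/[N:4]=[CH:6]\OC(C)=O)=[CH2:5]`, an open chain with a methylene end on C2. Comparing the two drawings, C5-C6 breaks, C5-C2 rises to a double bond, N4-C6 rises to a double bond and C2-N4 drops to a single bond. The methoxy and acetoxy groups stay on the carbons that bore them. As drawn, from left to right, this step is a four-electron ring opening of a 1-azetine.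

How high does the saddle point of this step stand above the reactant, and in which kind of energy is that height quoted? Does the figure move when thermal terms enter? Does it move when the same structures are taken to another level of theory? And where does the step end, relative to where it began?

Throughout, energies are given in electronic energy at ωB97M-V/def2-TZVP//B3LYP-D3(BJ)/def2-SVP in the gas phase, unless something else is named, and a barrier is counted from the reactant at its lowest located minimum. The step has a 45.3 kcal/mol barrier in electronic energy above the reactant at its lowest located minimum at ωB97M-V/def2-TZVP//B3LYP-D3(BJ)/def2-SVP in the gas phase. This one saddle point carries further figures, one for each kind of energy. Zero-point energy enters first, with a 43.1 kcal/mol barrier in electronic energy with zero-point energy above the reactant at its lowest located minimum at ωB97M-V/def2-TZVP//B3LYP-D3(BJ)/def2-SVP in the gas phase. Enthalpy stands next, with a 43.2 kcal/mol barrier in enthalpy above the reactant at its lowest located minimum at ωB97M-V/def2-TZVP//B3LYP-D3(BJ)/def2-SVP in the gas phase.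

The free energy of activation is the difference in Gibbs free energy between the saddle point and the reactant, the quantity that enters the rate constant of transition state theory. The calculation has a 43.0 kcal/mol barrier in free energy (harmonic, 1 atm) above the reactant at its lowest located minimum at ωB97M-V/def2-TZVP//B3LYP-D3(BJ)/def2-SVP in the gas phase. The treatment of the low modes gives a 43.0 kcal/mol barrier in free energy (low modes after Grimme, 1 atm) above the reactant at its lowest located minimum at ωB97M-V/def2-TZVP//B3LYP-D3(BJ)/def2-SVP in the gas phase. The standard state comes with a 43.0 kcal/mol barrier in free energy (harmonic, 1 M) above the reactant at its lowest located minimum at ωB97M-V/def2-TZVP//B3LYP-D3(BJ)/def2-SVP in the gas phase for the harmonic case and a 43.0 kcal/mol barrier in free energy (low modes after Grimme, 1 M) above the reactant at its lowest located minimum at ωB97M-V/def2-TZVP//B3LYP-D3(BJ)/def2-SVP in the gas phase for the other treatment. These passages can also be followed at the level of the geometry itself. There, going from electronic energy to free energy (harmonic, 1 atm) at B3LYP-D3(BJ)/def2-SVP in the gas phase lowers the barrier, counted from the reactant at its lowest located minimum, by 2.4 kcal/mol. Likewise, going from electronic energy to free energy (low modes after Grimme, 1 M) at B3LYP-D3(BJ)/def2-SVP in the gas phase lowers the barrier, counted from the reactant at its lowest located minimum, by 2.3 kcal/mol.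

What remains is the level of theory. Keeping the structures of the saddle point and of the minima on both sides as B3LYP-D3(BJ)/def2-SVP gave them, the barrier in electronic energy above the reactant at its lowest located minimum in the gas phase is 40.4 kcal/mol at B3LYP-D3(BJ)/def2-SVP, 42.0 kcal/mol at B3LYP/6-31G(d), 41.6 kcal/mol at B3LYP-D3(BJ)/6-31G(d), 44.0 kcal/mol at PBE0-D3(BJ)/def2-TZVP and 45.3 kcal/mol at ωB97M-V/def2-TZVP. Each of these can be set against the level that produced the geometries. Going from B3LYP-D3(BJ)/def2-SVP to B3LYP/6-31G(d)//B3LYP-D3(BJ)/def2-SVP, in electronic energy in the gas phase, raises the barrier, counted from the reactant at its lowest located minimum, by 1.6 kcal/mol. Likewise, going from B3LYP-D3(BJ)/def2-SVP to B3LYP-D3(BJ)/6-31G(d)//B3LYP-D3(BJ)/def2-SVP, in electronic energy in the gas phase, raises the barrier, counted from the reactant at its lowest located minimum, by 1.1 kcal/mol. Finally, going from B3LYP-D3(BJ)/def2-SVP to PBE0-D3(BJ)/def2-TZVP//B3LYP-D3(BJ)/def2-SVP, in electronic energy in the gas phase, raises the barrier, counted from the reactant at its lowest located minimum, by 3.5 kcal/mol.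

The step closes on a reaction energy in electronic energy between the minima at the two ends of the path at B3LYP-D3(BJ)/def2-SVP in the gas phase that comes to 1.5 kcal/mol. It also has a reaction energy in electronic energy between the minima at the two ends of the path at ωB97M-V/def2-TZVP//B3LYP-D3(BJ)/def2-SVP in the gas phase that comes to 9.0 kcal/mol.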